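The step as drawn is `C/[CH:8]=[C:2](\O)C[N:6]=[C:7]=O>>C[C@H:8]1[C:7](=O)[N:6]2C[C@@:2]21O`. In the reactant, C2 and C8 are the two ends of an enol double bond: C2 carries the hydroxyl group, and C8 carries a hydrogen atom and a methyl group. A methylene group links C2 to N6, the nitrogen atom of an isocyanate group, whose central carbon C7 is doubly bonded to N6 and to an oxygen atom. The bonds that change in this step: a carbon-carbon bond forms, a carbon-nitrogen bond forms, a carbon-carbon double bond becomes a single bond and a carbon-nitrogen double bond becomes a single bond; the members of its class, steps that start from one molecule, drawn from a public data set and recomputed here, share this pattern. In the steps of one class the same bonds change and the same ones share an atom; the members have at most 9 non-hydrogen atoms. One molecule holds both double bonds that react, the enol double bond and the carbon-nitrogen double bond of the isocyanate group. The new bond C8-C7 joins the enol carbon with the methyl group to the isocyanate carbon. The new bond C2-N6 joins the enol carbon with the hydroxyl group to the isocyanate nitrogen. C2-C8 drops to a single bond, and N6-C7 drops to a single bond. The product has two new rings that share the C2-N6 bond: a four-membered ring of C2, C8, C7 and N6, and a three-membered ring of C2, N6 and the methylene carbon. C7 is now an amide carbonyl carbon, N6 bears three ring bonds, and C2 and C8 are stereocentres, with the hydroxyl group on C2 and the methyl group and a hydrogen atom on C8. Both barriers are electronic energies in the gas phase, counted from the minimum at the reactant end of the path, on geometries from B3LYP-D3(BJ)/def2-SVP. At B3LYP-D3(BJ)/def2-SVP this step's barrier is 41.8 kcal/mol, at ωB97M-V/def2-TZVP 40.0 kcal/mol: a move by -1.8 kcal/mol. In its class, 91 steps computed alike, the same change comes to -2.8 kcal/mol in the median and to between -6.6 kcal/mol and +1.3 kcal/mol in eight of ten: this step lies inside that span. The class's median move, -2.8 kcal/mol, is smaller than the allowance, so it is the allowance that counts; for a next step of this class computed alike, add the class's median to its barrier at B3LYP-D3(BJ)/def2-SVP and allow 4.1 kcal/mol either way for the barrier at ωB97M-V/def2-TZVP: of the steps counted, eight of ten or more bear that out. If nothing is added, this step's barrier at B3LYP-D3(BJ)/def2-SVP is 1.8 kcal/mol off the one at ωB97M-V/def2-TZVP; with the median added the sum reads 39.0 kcal/mol and misses by 1.0 kcal/mol: within the allowance. This step belongs to the 91 steps counted.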